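`CO/[CH:7]=[CH:4]\[O:1][CH2:9][C:5]#[CH:3]>>CO[C@H:7]([CH:3]=[C:5]=[CH2:9])[CH:4]=[O:1]`

`c1ccc(/[CH:7]=[CH:4]\[O:1][CH2:9][C:5]#[CH:3])cc1>>c1ccc([C@@H:7]([CH:3]=[C:5]=[CH2:9])[CH:4]=[O:1])cc1`

The two reactions shown share their class: either one, taken from left to right as drawn, is a propargyl Claisen-type [3,3]-sigmatropic rearrangement to an allene.

The single change between the two reactions is the group on C7: the methoxy member bears a methoxy group there, the phenyl member a phenyl group. On the left-hand side of each reaction stands an open-chain ether: O1 links C9, a methylene carbon, to C4, and C4 is double-bonded to C7. C9 carries the alkyne unit, with C5 triple-bonded to the terminal C3. On the right-hand side stands an aldehyde with an allene on its alpha carbon: C4 is the aldehyde carbon, C7 the carbon next to it, and the chain C3, C5, C9 is the allene, ending in a methylene group at C9. In both members the new bond is C7-C3, and O1-C9 is gone. C4-O1 rises to a double bond, C7-C4 drops to a single bond, C9-C5 rises to a double bond, and C5-C3 goes from a triple bond to a double bond. The varied group sits on C7 on each side, directly on an atom whose bonds change: on the left-hand side C7 is a doubly bonded carbon holding the group and C4, and on the right-hand side it holds the group, C4, C3 and one hydrogen.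

The four reaction energies are electronic energies, computed for the gas phase; lower means further towards the negative; at 1.0 kcal/mol or less apart, two reaction energies are too close to call; one definition serves both members: right-hand side less left-hand side, taken between the reactant and the product, each at its lowest located minimum; structures are not part of the comparison: reactants and products are those optimised at B3LYP-D3(BJ)/def2-SVP for both levels. The methoxy member has a reaction energy of -23.1 kcal/mol at B3LYP-D3(BJ)/def2-SVP, the phenyl member one of -19.9 kcal/mol; the methoxy member's reaction energy is the lower of the two, by 3.2 kcal/mol. At ωB97M-V/def2-TZVP, -23.1 kcal/mol is computed as the reaction energy of the methoxy member, -20.1 kcal/mol as that of the phenyl member; the methoxy member's reaction energy is the lower of the two, by 3.0 kcal/mol. On paper, the phenyl member's reaction forwards and the methoxy member's backwards add up to an exchange, whose energy is the phenyl member's reaction energy less the methoxy member's. As the level changes, the methoxy member's reaction energy shifts by 0.0 kcal/mol, the phenyl member's by -0.2 kcal/mol: the difference goes from +3.2 kcal/mol to +3.0 kcal/mol, a change of 0.2 kcal/mol. From 54 reactions of this class 79 pairs were formed and counted: signs aside, the median is 0.8 kcal/mol for a reaction energy's shift and 0.7 kcal/mol for a difference's change, and 1.4 kcal/mol bounds the change in eight pairs out of ten; a lower member can be named at B3LYP-D3(BJ)/def2-SVP in 69 pairs: at ωB97M-V/def2-TZVP the same member is lower in 65, the other in none, and the call is too close in 4; this pair was itself counted. If a further pair from the class is to be judged, the difference at B3LYP-D3(BJ)/def2-SVP serves as the estimate at ωB97M-V/def2-TZVP, to within 1.4 kcal/mol eight times out of ten; the lower member stays the lower in 65 of 69 pairs that can be ranked; one reaction energy alone shifts by 0.8 kcal/mol in the median, more than the 0.7 kcal/mol of a difference but short of double; whether either level is right in itself, these counts do not say. This pair: a change of 0.2 kcal/mol in the difference, within the 1.4 kcal/mol that covers eight pairs in ten; and the methoxy member keeps the lower reaction energy from B3LYP-D3(BJ)/def2-SVP to ωB97M-V/def2-TZVP.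

How often such an estimate holds was counted on some computed cases of the class; for further cases it may hold less often.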